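Study notes, one step. What the forecaster could see: the drawn structures and which bonds change. What it could not see: any number of the calculation. The step as drawn: `C1CO[c:4]2[cH:10][c:12]([c:13]([cH:7][c:6]12)[O:5][C:3](C)([CH:9]=[CH2:11])C)Cc1ccccc1>>C1[C:6]2=[C:4]([CH:10]=[C:12]([C:13](=[O:5])[C@H:7]2[CH2:11][CH:9]=[C:3](C)C)Cc2ccccc2)OC1`

In kind, the step is a Claisen shift of an allyl aryl ether.

Reading the labels first. C3 bears two methyl groups and a vinyl group made of C9 and C11, and O5 joins C3 to the ring carbon C13. C7 is the ring carbon beside C13 that carries a hydrogen. C12, on the other side of C13, bears the benzyl group. The fused five-membered ring has its oxygen on C4 and its methylene on C6. Between reactant and product, C3-O5 breaks and C11-C7 forms. In the product C7 is a saturated carbon with its hydrogen and the new side chain, and C13 is a carbonyl carbon.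

The forecaster reasoned that the six-membered ring gives up its benzene character in this step, and it expected that to cost energy. It reasoned that the two methyl groups on C3 weaken the C3-O5 bond. The forecaster argued that they also stabilise the positive charge that builds up on the allyl fragment. From those methyl groups it expected a barrier below that of the parent ether. The forecaster pictured a stretched, dissociative transition state. The breaking C3-O5 bond should be long, beyond what an unsubstituted ether would show. The forming C11-C7 bond should be about as long. The forecaster judged that one figure would do for both lengths.

The source of both energies and geometries is OrbMol v2, which is a neural network potential. Barriers start from the minimum at the start of the path, in gas-phase electronic energy, if nothing else is said. GFN2-xTB provided the bond orders, of Wiberg's kind.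

How high is this step? The calculation finds a barrier that comes to 33.9 kcal/mol. The blind guess of 31.0 kcal/mol for the barrier ended up 2.9 kcal/mol too low. Next comes a reaction energy that comes to 7.6 kcal/mol between the path's two minima. The path was traced from a single initial conformer.

Ring bonds now. C13-C7, C7-C6 and C13-C12 each drop to a single bond in the product. The saddle point has a C13-C7 bond order of 1.19 in the transition state, a C7-C6 bond order of 1.28 and a C13-C12 bond order of 1.16. O5-C13, C6-C4 and C10-C12 each rise to a double bond in the product. The optimised structure of the saddle point shows an O5-C13 bond order of 1.44 in the transition state, a C6-C4 bond order of 1.45 and a C10-C12 bond order of 1.56. In the side chain, C11-C9 drops to a single bond and C9-C3 rises to a double bond. Here the transition state has a C11-C9 bond order of 1.49 and a C9-C3 bond order of 1.40.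

Now the bond that breaks, which shows a C3-O5 bond order of 0.27. The reactant has a C3-O5 separation of 1.45 Å in the path's first minimum, and the saddle point has C3-O5 at 2.12 Å in the transition structure. The forecast of 2.40 Å for C3-O5 proved 0.28 Å too long.

Over to the bond that forms, which shows a C11-C7 bond order of 0.33. The product has a C11-C7 separation of 1.57 Å at the path's product end, and the saddle point has C11-C7 measuring 2.17 Å in the transition state. The guess of 2.40 Å for C11-C7 was 0.23 Å too long. The potential stands in for ωB97M-V with def2-TZVPD. The energy of the saddle point was lowered by three tenths of a kcal/mol, a shift fitted to DFT on steps of this kind.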